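`FC(F)(F)[C:8]([CH:5]=[CH2:9])=[CH2:7].O=C1C=C(Br)C(=O)[CH:1]=[CH:2]1`

One group is swapped and nothing else. The diene carries a trifluoromethyl group on C8 in one member, `[CH2:9]=[CH:5][C:8](=[CH2:7])C(F)(F)F`, and a chlorine on C8 in the other, `C=CC(=C)Cl`; the partner in both is the bromoquinone `O=C1C=CC(=O)C(Br)=C1`. With labels, the trifluoromethyl case runs `FC(F)(F)[C:8]([CH:5]=[CH2:9])=[CH2:7].O=C1C=C(Br)C(=O)[CH:1]=[CH:2]1>>O=C1C=C(Br)C(=O)[C@@H:1]2[CH2:9][CH:5]=[C:8](C(F)(F)F)[CH2:7][C@H:2]12`, and the chloro case has the same atoms doing the same job. C9-C1 and C7-C2 form, and a six-membered ring closes. C5-C8 rises to a double bond, while C9-C5, C8-C7 and C1-C2 each drop to a single bond. That puts the swapped group on an atom that takes neither new bond but does change its bonds to carbon, right next to C7, which takes one. Anyone planning this pair wants to know three things. How high is the barrier with each group? How do the two new bonds look at each transition state? Where does each reaction end?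

Start with the barrier. The level is ωB97M-V/def2-TZVP//B3LYP-D3(BJ)/def2-SVP in the gas phase and the energies are given in electronic energy, unless something else is named; a barrier is counted from the separated molecules. The members are compared by their exo transition states, and the endo ones are left out. The trifluoromethyl member has a barrier of 14.9 kcal/mol in electronic energy above the separated molecules at ωB97M-V/def2-TZVP//B3LYP-D3(BJ)/def2-SVP in the gas phase for the trifluoromethyl member. The chloro member comes to a barrier of 15.9 kcal/mol in electronic energy above the separated molecules at ωB97M-V/def2-TZVP//B3LYP-D3(BJ)/def2-SVP in the gas phase for the chloro member. Side by side, the barrier in electronic energy above the separated molecules at ωB97M-V/def2-TZVP//B3LYP-D3(BJ)/def2-SVP in the gas phase of the trifluoromethyl member lies 1.1 kcal/mol below that of the chloro member.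

Now the new bonds. The swapped group stands beside C7, and C7 bonds to C2. The other new bond, C9-C1, closes at the opposite end of the diene. How long is each one at the saddle point? In the optimised structures, C9-C1 at the transition state of the trifluoromethyl member, 2.30 Å, is longer than C7-C2, 2.22 Å, and C9-C1 at the transition state of the chloro member, 2.31 Å, is longer than C7-C2, 2.20 Å.

How far has each bond come, then? By bond order is meant the Wiberg bond order in the IAO basis, at B3LYP-D3(BJ)/def2-SVP. On that measure, at the transition state of the trifluoromethyl member, C7-C2 and C9-C1 are about equally far along. Across the pair, the two members are about the same in the C9-C1 distance, the C7-C2 distance, the mean share of their change in bond order that the two forming bonds have made and the synchronicity, all at the transition state. Along the path, the transition state is early in both members.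

Past the saddle point the ring closes, and each product has its double bond at C5-C8. For the step as a whole, the reaction energy in electronic energy between the separate, relaxed molecules of the two sides at ωB97M-V/def2-TZVP//B3LYP-D3(BJ)/def2-SVP in the gas phase for the trifluoromethyl member, -47.7 kcal/mol, is lower than that for the chloro member, -45.9 kcal/mol. The method used for the geometries gives barriers of its own too: the barrier in electronic energy above the separated molecules at B3LYP-D3(BJ)/def2-SVP in the gas phase for the chloro member, 9.4 kcal/mol, is higher than that for the trifluoromethyl member, 8.0 kcal/mol.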